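`COC(=O)[C@@H]1[C@@H](OC)[C@@H:9]2[C:6](=O)[O:5][C@H:1]1[CH:3]=[CH:8]2`

The bonds at issue, C9-C6 and C1-O5, stand in the labelled reaction `COC(=O)[C@@H]1[C@@H](OC)[C@@H:9]2[C:6](=O)[O:5][C@H:1]1[CH:3]=[CH:8]2>>O=[C:6]=[O:5].COC(=O)[C@@H]1[C@@H](OC)[CH:9]=[CH:8][CH:3]=[CH:1]1`. The step drawn here, read from left to right, is a retro-Diels-Alder loss of carbon dioxide from the bicyclic adduct of a 2-pyrone and an alkene. In the reactant, C9 and C1 are the two bridgeheads of the bicycle, and each bears one hydrogen. Three two-atom bridges join them. The first is the lactone bridge of C6 and O5, in which C6 bears a carbonyl oxygen and is bonded to C9, while O5 is bonded to C1. The second is the alkene bridge of C8 and C3, with a double bond between these two atoms as drawn, C8 bonded to C9 and C3 bonded to C1. The third consists of two unlabelled saturated carbons, each with one hydrogen: the one bonded to C9 bears a methoxy group, and the one bonded to C1 bears a methyl ester group. The ring traced through C9, C6, O5, C1, C3 and C8 is six-membered. C9-C6 breaks and C1-O5 breaks, and C6 and O5 leave as one molecule, carbon dioxide, in which O5-C6 rises to a double bond. In the remaining ring, C9-C8 rises to a double bond, C3-C1 rises to a double bond, and C8-C3 drops to a single bond. The product is a six-membered cyclohexadiene whose diene has C9 and C1 as its termini. Nothing was optimised in a solvent model: the gas-phase geometries are kept, and the energy in such a model is computed on them as they are; as its zero a barrier has the reactant at its lowest located minimum; every barrier here is an electronic energy at B3LYP-D3(BJ)/def2-SVP. This step's barrier stands at 28.5 kcal/mol in a conductor-like polarizable continuum model of acetonitrile and at 28.8 kcal/mol in the SMD (solvation model based on density) continuum model of acetonitrile; that makes a shift of +0.3 kcal/mol. Taking the 400 counted steps of the class together, this change of model moves the barrier by +0.3 kcal/mol in the median; +0.1 kcal/mol to +0.4 kcal/mol covers eight of ten steps; this step, itself counted, lies within that span. When a further step of the class is taken up, the class's rule gives that step's barrier in the SMD model of acetonitrile as the one in the conductor-like model of acetonitrile plus 0.3 kcal/mol; the margin that goes with the estimate is 0.2 kcal/mol, the farthest that the span runs from its median; the margin takes up the spread of the shift: how near a continuum model comes to a real solvent is another matter; the margin of this class is larger than half of its median shift (0.2 kcal/mol against 0.3 kcal/mol): in eight of ten counted steps the barrier shifts the same way, by +0.1 kcal/mol at one end and +0.4 kcal/mol at the other. Put to this step, the rule gives 28.5 kcal/mol plus 0.3 kcal/mol, or 28.8 kcal/mol: to the tenth the barrier computed in the SMD model of acetonitrile; had nothing been added, 0.3 kcal/mol would lie between the two. On the same geometries the more reliable ωB97M-V/def2-TZVP puts this step's gas-phase barrier 7.2 kcal/mol higher than B3LYP-D3(BJ)/def2-SVP does.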